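`CCC/[C:2](=[CH:4]/[CH-:7][N+:6]#[C:9]C)[CH3:10]`

Start with the groups as drawn. C9 carries a methyl group and sits in a triple bond to N6, and N6 holds the positive charge. N6 is joined to C7, a CH carbon with the negative charge. C7 is joined to C4, another CH carbon, and C4 is double-bonded to C2. C2 carries two groups: a propyl chain and the methyl group whose carbon is C10. H10 is one of the three hydrogens on C10. Counting along the chain from C10 gives C2, C4, C7, N6 and C9, and H10 has to cross from one end of that chain to the other.

The step as drawn is `CCC/[C:2](=[CH:4]/[CH-:7][N+:6]#[C:9]C)[CH3:10]>>CCC[C:2](/[CH:4]=[CH:7]\[N:6]=[CH:9]\C)=[CH2:10]`. As drawn, from left to right, this step is a [1,6] shift of hydrogen from a methyl group, cis to the dipole on the far carbon of the vinyl group, to the nitrile carbon of a C-vinyl nitrile ylide, giving a 2-azatriene.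

Reading the two sides against each other, H10-C9 is the new bond and H10-C10 is lost. C9 keeps its methyl group, and its link to N6 is drawn double in the product. C10 becomes a methylene end, and C10-C2 rises to a double bond. C2-C4 drops to a single bond, and C4-C7 rises to a double bond. C7 and C4 each keep their one hydrogen, and the nitrogen stays between C7 and C9 on both sides. The drawn product has neither charge, and the propyl chain stays on C2.

The setting, unless another is named: electronic energy, B3LYP-D3(BJ)/def2-SVP, the gas phase, with a barrier measured from the minimum at the reactant end of the path. The charges are IAO charges and the bond orders are of Wiberg's kind, in the IAO basis.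

Take H10 with its two carbons, C9 and C10: the point at 3% of the stretch of the path in which the bonds change has an electronic energy at B3LYP-D3(BJ)/def2-SVP in the gas phase of 4.6 kcal/mol above the minimum at the reactant end of the path, with 2.10 Å for H10-C9 (bond order 0.05), 1.12 Å for H10-C10 (0.89).

How high is the barrier for moving H10 across? The calculation gives a barrier of 11.0 kcal/mol at B3LYP-D3(BJ)/def2-SVP in the gas phase, in electronic energy, above the minimum at the reactant end of the path, and beside it stands a barrier of 13.8 kcal/mol at ωB97M-V/def2-TZVP//B3LYP-D3(BJ)/def2-SVP in the gas phase, in electronic energy, above the minimum at the reactant end of the path.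

Where does the transition state lie? The two forming and breaking bonds have made 43% of their change in bond order at the transition state, on average: by that measure (under 40% early, over 60% late) it is central; where it lies on the way, in per cent of the stretch, is another measure. 59% of the stretch of the path in which the bonds change lies before the transition state. Along the path the bonds change in one stage.

The same two carbons again, with H10-C9 and H10-C10 in view: the point at 59% of the stretch of the path in which the bonds change has an electronic energy at B3LYP-D3(BJ)/def2-SVP in the gas phase of 11.0 kcal/mol above the minimum at the reactant end of the path, with 1.44 Å for H10-C9 (bond order 0.39), 1.30 Å for H10-C10 (0.54).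

The point at 59% of that stretch is not the path's end: its energy stands 28.4 kcal/mol above the minimum at the product end of the path. The step as a whole has a reaction energy of -17.4 kcal/mol at B3LYP-D3(BJ)/def2-SVP in the gas phase, in electronic energy, between the minima at the two ends of the path.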